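Problem as set: take `C[CH:1]=[CH2:5].C[CH:9]([NH2:8])[CH2:3]N>>[H]/[N:8]=[CH:9]\C.C[CH:1]([CH3:5])[CH2:3]N`. How high is the barrier, and where along the path does the saddle point sit? Convention for the answer: the level is M06-2X/def2-TZVP//B3LYP-D3(BJ)/def2-SVP in the gas phase and the energies are given in electronic energy, unless something else is named; a barrier is counted from the complex of the two partners.

Solution. Names to begin with: partner A is `C[CH:9]([NH2:8])[CH2:3]N`, which bears C3, H8, N8 and C9, and partner B is `[CH2:5]=[CH:1]C`, which bears C1 and C5. Reading the drawn structures: C5-H8 forms and C1-C3 forms, while H8-N8 breaks and C3-C9 breaks. C9-N8 rises to a double bond and C1-C5 drops to a single bond. The reacting atoms close a ring of six at the transition state. What I have to settle is what the climb costs, and what the two new contacts look like at the top.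

What one would expect from the structures alone, going by a blind forecast. The forecaster reasoned that handing over a carbon fragment should cost more than a plain hydrogen transfer, because the carbon-carbon sigma bond would have to stretch a good deal before the new one could start. It thought the nitrogen lone pair and the amino group on C3 might ease this somewhat, and it thought the unactivated alkene would give no help. The forecaster expected the hydrogen to be roughly midway between its two heavy atoms, since it judged the nitrogen-hydrogen bond easy to stretch. The forming carbon-carbon contact should, in the forecaster's view, stay long.

Now the computed numbers. The climb comes out as a 98.3 kcal/mol barrier in electronic energy above the complex of the two partners at M06-2X/def2-TZVP//B3LYP-D3(BJ)/def2-SVP in the gas phase. The blind forecast of 46.0 kcal/mol for the barrier in electronic energy above the complex of the two partners at M06-2X/def2-TZVP//B3LYP-D3(BJ)/def2-SVP in the gas phase came out 52.3 kcal/mol too low. To see where that cost sits I split it between the partners: the electronic distortion energy of partner B at B3LYP-D3(BJ)/def2-SVP in the gas phase, 20.6 kcal/mol, is smaller than that of partner A, 87.2 kcal/mol. Against this stands an electronic interaction energy of -23.7 kcal/mol between the two distorted partners at the transition state at B3LYP-D3(BJ)/def2-SVP in the gas phase.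

Geometry next: the optimised saddle point has C5-H8 at 1.57 Å and C1-C3 at 2.31 Å and H8-N8 at 1.17 Å and C3-C9 at 2.41 Å at the transition state. The hydrogen thus sits nearer to N8 than the forecaster's guess of roughly midway had it. For the hydrogen contact, the forecast of 1.45 Å for C5-H8 came out 0.12 Å too short. On the carbon-carbon contact: the forecast of 2.25 Å for C1-C3 came out 0.06 Å too short, which counts as a hit.

Note for the bond-order bookkeeping: charges are IAO charges and bond orders are Wiberg bond orders in the IAO basis, at B3LYP-D3(BJ)/def2-SVP. By that count, the four forming and breaking bonds have made 43% of their change in bond order on average at the transition state, and the saddle point is central. Among the single bonds, C3-C9 is further along than C1-C3 at the transition state.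

In short: a barrier of 98.3 kcal/mol in electronic energy above the complex of the two partners at M06-2X/def2-TZVP//B3LYP-D3(BJ)/def2-SVP in the gas phase; a central transition state.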